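For the reaction `CC[C:5]#[CH:9].C[CH:7](C)[CH:6]=O>>CC/[C:5](=[CH:9]/[CH:6]=O)[CH:7](C)C`, how high is the barrier, and what is the reaction energy? The answer is wanted in the following convention. Bond orders (Wiberg, IAO basis) and IAO charges are ours, at B3LYP-D3(BJ)/def2-SVP on the geometries of the RGD1 data set. The saddle point and the energies are that set's own: electronic energies at B3LYP-D3/TZVP in the gas phase, each side as the set optimised it, each molecule on its own. The set assigned the saddle point to this reaction with a trained classifier, and it reports no path followed from it at a DFT level.

Read the structures as drawn. The reactants are the terminal alkyne `CC[C:5]#[CH:9]` and the aldehyde `C[CH:7](C)[CH:6]=O`. In the aldehyde, the carbonyl carbon C6 is bonded to C7, the carbon that bears two methyl groups. In the product `CC/[C:5](=[CH:9]/[CH:6]=O)[CH:7](C)C` these two atoms are no longer bonded to each other. C7 sits on C5 and C6 sits on C9, so the aldehyde has been split and its two parts added to the two alkyne carbons. Two bonds form, C7-C5 and C6-C9, and one breaks, C7-C6. The bond C5-C9 drops to a double bond. The four reacting atoms C5, C9, C6 and C7 form a ring of four atoms at the transition state.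

What do the changing bonds look like at the saddle point? The optimised structure has lengths of 2.43 Å for C7-C5 and 1.59 Å for C6-C9 and 1.98 Å for C7-C6 at the transition state. How far has each bond come? In shares of the bond-order change, C6-C9 stands at 72% of its change in bond order, and C7-C5 stands at 22% of its change in bond order. For the breaking bond, C7-C6 stands at 47% of its change in bond order. Where does the saddle point lie between the two sides? By these shares, the saddle point is central.

How high is the barrier? The calculation finds a barrier above the separate reactants that comes to 66.7 kcal/mol. What is the balance between the two sides? The computed energies give a reaction energy of -36.7 kcal/mol. For the way back, this leaves a reverse barrier of 103.4 kcal/mol above the product.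

The answer: a barrier of 66.7 kcal/mol above the separate reactants at B3LYP-D3/TZVP; a reaction energy of -36.7 kcal/mol at B3LYP-D3/TZVP.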